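The drawn structures already fix the reacting ends. In `Fc1ccc(/[CH:5]=[CH:8]/[CH:4]=[CH2:9])cc1` a para-fluorophenyl ring sits on C5; C5 is double-bonded to C8, C8 is singly bonded to C4, and C4 is double-bonded to the unsubstituted methylene end C9. In `FC(F)[CH:2]=[O:7]` the carbonyl carbon C2 bears a difluoromethyl group and is double-bonded to O7. The diene supplies C5, C8, C4 and C9, the carbonyl supplies C2 and O7, and two new bonds close a six-membered ring. The fork lies in which diene terminus meets which carbonyl atom. On the ortho paths C5-C2 and C9-O7 form, as drawn in `Fc1ccc(/[CH:5]=[CH:8]/[CH:4]=[CH2:9])cc1.FC(F)[CH:2]=[O:7]>>Fc1ccc([C@@H:5]2[CH:8]=[CH:4][CH2:9][O:7][C@@H:2]2C(F)F)cc1`, and the aryl-bearing carbon ends up next to the carbon with the difluoromethyl group. On the meta paths C9-C2 and C5-O7 form, as drawn in `Fc1ccc(/[CH:5]=[CH:8]/[CH:4]=[CH2:9])cc1.FC(F)[CH:2]=[O:7]>>Fc1ccc([C@H:5]2[CH:8]=[CH:4][CH2:9][C@@H:2](C(F)F)[O:7]2)cc1`, and O7 ends up between those two carbons. Each of the two pairings goes by two names, endo and exo, with the same bonds forming. On every path C2-O7 drops to a single bond, C8-C4 rises to a double bond, and C5-C8 and C4-C9 drop to single bonds.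

The forecaster reasoned that C2 would be the electrophilic end of the carbonyl and O7 the nucleophilic end. The forecaster expected that conjugation with the aryl ring would place the greatest nucleophilic character at C9. It reasoned that any positive charge building up should be best stabilized at the benzylic C5. The forecaster argued that the meta pairing would match both ends, while the ortho pairing would reverse them. The forecaster thought that adjacent aryl and difluoromethyl groups would add a further cost on the ortho paths. Both meta paths should therefore lie below both ortho paths. The forecaster judged that the endo meta approach would be the more compact of the meta pair, and that the endo meta path would have the lowest barrier, with the exo meta path next. The forecaster argued that the endo ortho approach would push the difluoromethyl group against the aryl ring, and that the exo ortho path would lie below the endo ortho path, which would be the highest of the four.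

The level is ωB97M-V/def2-TZVP//B3LYP-D3(BJ)/def2-SVP in the gas phase, the energies are given in electronic energy and a barrier is counted from the separated molecules, unless something else is named. On the order of the four barriers: the blind forecast that the barriers would rise in the order the endo meta path, the exo meta path, the exo ortho path and the endo ortho path holds as far as the calculation tells them apart: in rising order of the barrier in electronic energy above the separated molecules at ωB97M-V/def2-TZVP//B3LYP-D3(BJ)/def2-SVP in the gas phase: the endo meta path, 16.1 kcal/mol, and the exo meta path, 16.8 kcal/mol, about the same; the endo ortho path, 21.3 kcal/mol, and the exo ortho path, 21.6 kcal/mol, about the same.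

Each of the four transition states holds a ring of six reacting atoms. Bond orders are Wiberg bond orders in the IAO basis, at B3LYP-D3(BJ)/def2-SVP. Take the ortho pair: the endo member shows 2.11 Å for C5-C2 and 1.98 Å for C9-O7 at the transition state of the endo ortho path. C5-C2 stands at 44% of its change in bond order, and C9-O7 stands at 39% of its change in bond order. The exo member shows 2.15 Å for C5-C2 and 1.97 Å for C9-O7 at the transition state of the exo ortho path. C5-C2 stands at 42% of its change in bond order, and C9-O7 stands at 40% of its change in bond order. In the meta pair the carbonyl atoms meet the opposite diene termini, and the endo member shows 1.93 Å for C9-C2 and 2.27 Å for C5-O7 at the transition state of the endo meta path. C9-C2 stands at 51% of its change in bond order, and C5-O7 stands at 23% of its change in bond order. The exo member shows 1.99 Å for C9-C2 and 2.18 Å for C5-O7 at the transition state of the exo meta path. C9-C2 stands at 50% of its change in bond order, and C5-O7 stands at 26% of its change in bond order.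

Within the meta pair, the barrier in electronic energy above the separated molecules at ωB97M-V/def2-TZVP//B3LYP-D3(BJ)/def2-SVP in the gas phase of the exo meta path and that of the endo meta path lie 0.7 kcal/mol apart, which counts as about the same. The endo meta path and the exo meta path lie too close to name a winner. Between the two endo paths, the barrier in electronic energy above the separated molecules at ωB97M-V/def2-TZVP//B3LYP-D3(BJ)/def2-SVP in the gas phase of the endo ortho path lies 5.2 kcal/mol above that of the endo meta path. Across the fork, the barrier in electronic energy above the separated molecules at ωB97M-V/def2-TZVP//B3LYP-D3(BJ)/def2-SVP in the gas phase of the endo meta path lies 5.5 kcal/mol below that of the exo ortho path. The barriers of the series span a range of 5.5 kcal/mol between the lowest and the highest value of the barrier in electronic energy above the separated molecules at ωB97M-V/def2-TZVP//B3LYP-D3(BJ)/def2-SVP in the gas phase in the series.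

What sets the transition states apart is the next question. For the ortho pair, the transition state of the endo ortho path is central, and the transition state of the exo ortho path is central. For the endo meta geometry, at the transition state of the endo meta path, C5-O7 is less advanced than C9-C2, and the transition state of the endo meta path is early. For the exo meta geometry, at the transition state of the exo meta path, C5-O7 is less advanced than C9-C2, and the transition state of the exo meta path is early. The products come next. In rising order of the reaction energy in electronic energy between the separate, relaxed molecules of the two sides at ωB97M-V/def2-TZVP//B3LYP-D3(BJ)/def2-SVP in the gas phase: the endo meta path, -31.7 kcal/mol, and the exo meta path, -31.7 kcal/mol, and the endo ortho path, -31.4 kcal/mol, about the same; the exo ortho path, -30.2 kcal/mol.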